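`Cl[C:4](=[CH2:5])[CH:6]=[O:1].C1C[CH:9]=[CH:2]O1>>Cl[C:4]1=[CH:6][O:1][C@H:9]2CCO[C@H:2]2[CH2:5]1`

`Br[C:4](=[CH2:5])[CH:6]=[O:1].C1C[CH:9]=[CH:2]O1>>Br[C:4]1=[CH:6][O:1][C@@H:9]2CCO[C@@H:2]2[CH2:5]1`

The two reactions shown share their class: either one, taken from left to right as drawn, is a hetero-Diels-Alder reaction of a heterodiene with an alkene.

Both the chloro member and the bromo member have the same alkene on the left-hand side: a five-membered ring of four carbon atoms and one oxygen atom, with a double bond between C2 and C9 and with C2 bonded to the ring oxygen. The other molecule on that side is, in each member, a heterodiene, an open chain in which O1 is double-bonded to C6, C6 is bonded to C4, and C4 is double-bonded to the methylene carbon C5. The right-hand side of each member is a single molecule of two fused rings: a six-membered ring of O1, C6, C4, C5, C2 and C9, which shares C2-C9 with the five-membered ring of the alkene. Two new single bonds exist there, C5-C2 and O1-C9. C6-O1, C5-C4 and C2-C9 each drops to a single bond, and C4-C6 rises to a double bond. The one group changed from member to member is the halogen: a chlorine atom in the chloro member, a bromine atom in the bromo member. On both sides it is bonded to C4, an atom whose own bonds to C5 and C6 change, and C4 is next to C5, where the new C5-C2 bond ends.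

Both reaction energies are defined alike: the difference between the separate, relaxed molecules of the two sides, with the left-hand side subtracted; what is compared throughout is the electronic reaction energy at B3LYP-D3(BJ)/def2-SVP; lower means further towards the negative; at 1.0 kcal/mol or less apart, two reaction energies are too close to call; the four numbers rest on the structures optimised in the gas phase. Taken in the gas phase, the reaction energy is -31.8 kcal/mol in the chloro member's case and -32.1 kcal/mol in the bromo member's, 0.3 kcal/mol from each other: no lower member is named. The chloro member has a reaction energy of -30.8 kcal/mol in a conductor-like polarizable continuum model of acetonitrile, the bromo member one of -29.4 kcal/mol: a difference of 1.4 kcal/mol, and the chloro member lies lower. Run the bromo member's reaction forwards and the chloro member's backwards, on paper: the energy of that exchange is the bromo member's reaction energy less the chloro member's. The shifts from the gas phase to the conductor-like model of acetonitrile are +1.0 kcal/mol (the chloro member) and +2.7 kcal/mol (the bromo member): the difference goes from -0.3 kcal/mol to +1.4 kcal/mol, a change of 1.7 kcal/mol. For this class the count runs over 112 pairs, which draw on 141 reactions: by size, reaction energies shift by 2.4 kcal/mol in the median and differences change by 0.6 kcal/mol; eight in ten differences change by no more than 1.3 kcal/mol; 76 pairs can be ranked in the gas phase, and in the conductor-like model of acetonitrile the ranking is unchanged in 73, reversed in none and lost, as too close, in 3; the pairs counted for the class include this pair. For a pair of the class that was not counted, the difference in the gas phase serves as the estimate in the conductor-like model of acetonitrile, to within 1.3 kcal/mol eight times out of ten; the lower member stays the lower in 73 of 76 pairs that can be ranked; for a single reaction energy the median shift is 2.4 kcal/mol: at least twice a difference's 0.6 kcal/mol; what is measured is the change of medium, not the error of the continuum model. The rule, applied to this pair, misses by 1.7 kcal/mol, outside the 1.3 kcal/mol allowed; the call is too close in the gas phase; in the conductor-like model of acetonitrile the lower reaction energy belongs to the chloro member.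

How often such an estimate holds was counted on some computed cases of the class; for further cases it may hold less often.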